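The bonds that have to be made and broken stand in the reaction as drawn, `COC(=O)[C:5]1=[C:2](F)[CH2:6][C:7](=[O:4])[CH2:8]1>>COC(=O)[C:5]([C:2](F)=[CH2:6])=[CH2:8].[C-:7]#[O+:4]`. C6-C7 and C8-C7 break, and these two bonds hold C7 in the ring. C6-C2 rises to a double bond, C5-C8 rises to a double bond, and C2-C5 drops to a single bond. C7-O4 is drawn as a double bond in the ring and as a triple bond in the small product.

What does the starting ring hold? The reactant `COC(=O)[C:5]1=[C:2](F)[CH2:6][C:7](=[O:4])[CH2:8]1` is a five-membered ring of C5, C2, C6, C7 and C8. C5 and C2 carry its one carbon-carbon double bond. C5 bears the methyl ester group, C2 bears the fluorine, and C7 is the ketone carbon with O4. C6 and C8 are the two methylene carbons on either side of C7.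

What remains once C7 and O4 have gone? The four carbons C8, C5, C2 and C6 stay joined as a chain, and `[CH2:6]=[C:2](F)[C:5](=[CH2:8])C(=O)OC` is a diene with C6 and C8 as its methylene ends. C5 keeps the ester group and C2 keeps the fluorine. The other product, `[C-:7]#[O+:4]`, is carbon monoxide, drawn with a formal negative charge on C7 and a formal positive charge on O4.

Does any new link between atoms appear? Every pair of atoms bonded in the products is already bonded in the ring. The step adds bond order at C6-C2, C5-C8 and C7-O4, takes it from C2-C5, and cuts the two links to C7. One molecule goes in and two come out.

How high is the barrier to this step?

Energies are electronic, at B3LYP-D3(BJ)/def2-SVP; the barrier is counted from the minimum at the reactant end of the path; each number in a solvent rests on single points at the gas-phase geometries and is set against the gas phase; 0.5 kcal/mol or less counts as about the same. In the calculation, the loss of carbon monoxide from the ring has a barrier of 54.1 kcal/mol in the gas phase. In acetonitrile the conductor-like model raises the barrier by 2.1 kcal/mol and SMD raises it by 3.8 kcal/mol. In toluene the conductor-like model raises the barrier by 1.2 kcal/mol and SMD raises it by 2.9 kcal/mol. Acetonitrile leaves the barrier 0.9 kcal/mol above where toluene leaves it, both in the conductor-like model.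

Charges are IAO charges. The labelled atoms as drawn are the five ring atoms C2, C5, C6, C7 and C8 and the ketone oxygen O4, and at them C6-C7 and C8-C7 break, C6-C2 and C5-C8 rise to double bonds, C2-C5 drops to a single bond, and C7-O4 goes from a drawn double bond to a drawn triple bond. At the transition state the labelled atoms bear 0.39 e less charge, signs aside, than at the reactant end of the path. Take 100 steps computed alike whose labelled atoms bear over 0.10 e less charge, signs aside, at the transition state: acetonitrile in the conductor-like model lowers the barrier in 31 of them, leaves it about the same in 36 and raises it in 33; this step is among the 33 with the higher barrier; in SMD acetonitrile raises this step's barrier.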